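Let us begin with what the two paths share. On the board we have the same two molecules, `CC(=O)/[CH:9]=[N+:7](/C)[O-:8]` and `CCOC(=O)C[C:4]#[CH:5]`. In the first, C9 carries an acetyl group and a hydrogen and is doubly bonded to N7. N7 bears a methyl group and O8, with a positive formal charge on N7 and a negative one on O8. In the second, C4 and C5 are joined by a triple bond; C5 carries a hydrogen, and C4 carries a methylene group that leads on to the ethyl ester. Whichever way these two molecules meet, C9 and O8 each take up one of the two alkyne carbons, two new bonds form, and a ring of five atoms closes, holding C4, C5, C9, N7 and O8. C9-N7 drops to a single bond, and the triple bond between C4 and C5 is drawn as a double bond in the product.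

The fork lies in which alkyne carbon goes to which end. One way is drawn as `CC(=O)/[CH:9]=[N+:7](/C)[O-:8].CCOC(=O)C[C:4]#[CH:5]>>CCOC(=O)C[C:4]1=[CH:5][C@H:9](C(C)=O)[N:7](C)[O:8]1`: C9-C5 forms and O8-C4 forms, and we call this the substituted carbon at oxygen path. The other is `CC(=O)/[CH:9]=[N+:7](/C)[O-:8].CCOC(=O)C[C:4]#[CH:5]>>CCOC(=O)C[C:4]1=[CH:5][O:8][N:7](C)[C@@H:9]1C(C)=O`: C9-C4 forms and O8-C5 forms, and this is the substituted carbon at carbon path. How high is the barrier on each? Does the gap between them allow a verdict? And where do the two transition states differ?

We need our vocabulary for the saddle points: by bond order is meant the Wiberg bond order in the IAO basis, by charge the IAO charge, at B3LYP-D3(BJ)/def2-SVP. At each saddle point the reacting atoms form a ring of five atoms, and both structures are s-trans: the non-reacting carbonyl group on C9 has its oxygen on the side of its bond to C9 away from the double bond C9-N7. How far along the path do these structures stand? The transition state is early in both paths.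

Now we put the two saddle points on one scale. What follows is electronic energy at ωB97M-V/def2-TZVP on geometries from B3LYP-D3(BJ)/def2-SVP in the gas phase, with each barrier counted from the separated molecules, wherever nothing else is named. Laid side by side, the barrier in electronic energy above the separated molecules at ωB97M-V/def2-TZVP//B3LYP-D3(BJ)/def2-SVP in the gas phase on the substituted carbon at oxygen path, 8.4 kcal/mol, and that on the substituted carbon at carbon path, 8.4 kcal/mol, are about the same. What of the gap itself? The barrier in electronic energy above the separated molecules at ωB97M-V/def2-TZVP//B3LYP-D3(BJ)/def2-SVP in the gas phase of the substituted carbon at carbon path and that of the substituted carbon at oxygen path lie 0.0 kcal/mol apart, which counts as about the same. On the verdict, the substituted carbon at oxygen path and the substituted carbon at carbon path lie too close to name a winner. Turning to the two products, `CCOC(=O)CC1=C[C@H](C(C)=O)N(C)O1` and `CCOC(=O)CC1=CON(C)[C@@H]1C(C)=O`, the reaction energy in electronic energy between the separate, relaxed molecules of the two sides at ωB97M-V/def2-TZVP//B3LYP-D3(BJ)/def2-SVP in the gas phase on the substituted carbon at oxygen path, -53.4 kcal/mol, and that on the substituted carbon at carbon path, -53.1 kcal/mol, are about the same.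

Where do the two transition states differ? Setting them side by side, the two paths are about the same in the mean share of their change in bond order that the two forming bonds have made, the charge on C9 and the synchronicity, all at the transition state. We can look at the new bonds of one path on their own: O8-C5 and C9-C4 are about equally far along at the transition state of the substituted carbon at carbon path. O8 comes next, the atom that takes a new bond on both paths. The charge on O8 at the transition state of the substituted carbon at carbon path, -0.40 e, is more positive than that at the transition state of the substituted carbon at oxygen path, -0.43 e. Then the two alkyne carbons, path by path. The substituted carbon at oxygen path shows a charge of -0.25 e on C5 at the transition state of the substituted carbon at oxygen path and a charge of 0.04 e on C4. The substituted carbon at carbon path shows a charge of -0.07 e on C4 at the transition state of the substituted carbon at carbon path and a charge of -0.15 e on C5.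

Finally we return to the barriers, this time from the method that gave us the geometries: the barrier in electronic energy above the separated molecules at B3LYP-D3(BJ)/def2-SVP in the gas phase on the substituted carbon at oxygen path, 4.3 kcal/mol, and that on the substituted carbon at carbon path, 3.8 kcal/mol, are about the same.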